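Bonds to make and break in `c1csc([C:8]#[N+:2][O-:1])c1.F[CH:3]=[CH2:5]>>F[C@H:3]1[O:1][N:2]=[C:8](c2cccs2)[CH2:5]1`: C8-C5 and O1-C3 form, and none is drawn as breaking outright. C5-C3 drops to a single bond, and C8-N2 is drawn triple on the left and double on the right. The fluorine stays on C3, and the thiophene ring stays on C8. The step drawn here, read from left to right, is a 1,3-dipolar cycloaddition of a nitrile oxide to an alkene. The product ring as drawn holds five atoms: O1, N2, C8, C5 and C3.

At the saddle point the reacting atoms form a ring of five atoms. That saddle point and the minima on both sides were optimised at B3LYP-D3(BJ)/def2-SVP in the gas phase, and every other level here is a single point on those same geometries. Open questions for later me: how high is the barrier, what is the reaction energy, and how far do those two numbers differ from level to level?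

Energies are given in electronic energy at B3LYP-D3(BJ)/def2-SVP in the gas phase and a barrier is counted from the separated molecules, unless something else is named. The calculation starts me off with a barrier of 9.7 kcal/mol at B3LYP-D3(BJ)/def2-SVP in the gas phase, in electronic energy, above the separated molecules. Across the whole step it has a -51.0 kcal/mol reaction energy at B3LYP-D3(BJ)/def2-SVP in the gas phase, in electronic energy, between the separate, relaxed molecules of the two sides.

Now the single points, one functional after another, and within a functional one basis set after another. First comes a swap of functional with the basis set kept. That single point gives the step a barrier of 10.0 kcal/mol at PBE0-D3(BJ)/def2-SVP//B3LYP-D3(BJ)/def2-SVP in the gas phase, in electronic energy, above the separated molecules. For the whole step it has a -57.8 kcal/mol reaction energy at PBE0-D3(BJ)/def2-SVP//B3LYP-D3(BJ)/def2-SVP in the gas phase, in electronic energy, between the separate, relaxed molecules of the two sides. With B3LYP-D3(BJ)/def2-SVP as the reference, PBE0-D3(BJ)/def2-SVP//B3LYP-D3(BJ)/def2-SVP moves the barrier, counted from the separated molecules, by no more than 0.3 kcal/mol, in electronic energy in the gas phase: the two values count as about the same.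

Next is another functional on that same basis set. Here the step carries a barrier of 13.4 kcal/mol at ωB97X-D/def2-SVP//B3LYP-D3(BJ)/def2-SVP in the gas phase, in electronic energy, above the separated molecules. Alongside it stands a -57.6 kcal/mol reaction energy at ωB97X-D/def2-SVP//B3LYP-D3(BJ)/def2-SVP in the gas phase, in electronic energy, between the separate, relaxed molecules of the two sides. With B3LYP-D3(BJ)/def2-SVP as the reference, ωB97X-D/def2-SVP//B3LYP-D3(BJ)/def2-SVP gives a barrier, counted from the separated molecules, that is 3.7 kcal/mol higher, in electronic energy in the gas phase.

Keep that functional and change the basis set. The step then carries a barrier of 15.6 kcal/mol at ωB97X-D/def2-TZVP//B3LYP-D3(BJ)/def2-SVP in the gas phase, in electronic energy, above the separated molecules. With it comes a -53.9 kcal/mol reaction energy at ωB97X-D/def2-TZVP//B3LYP-D3(BJ)/def2-SVP in the gas phase, in electronic energy, between the separate, relaxed molecules of the two sides. With B3LYP-D3(BJ)/def2-SVP as the reference, ωB97X-D/def2-TZVP//B3LYP-D3(BJ)/def2-SVP gives a barrier, counted from the separated molecules, that is 5.9 kcal/mol higher, in electronic energy in the gas phase.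

The last functional comes with two basis sets. On the first of them the step has a barrier of 12.8 kcal/mol at M06-2X/6-31G(d)//B3LYP-D3(BJ)/def2-SVP in the gas phase, in electronic energy, above the separated molecules. The same single points give a -62.0 kcal/mol reaction energy at M06-2X/6-31G(d)//B3LYP-D3(BJ)/def2-SVP in the gas phase, in electronic energy, between the separate, relaxed molecules of the two sides. With B3LYP-D3(BJ)/def2-SVP as the reference, M06-2X/6-31G(d)//B3LYP-D3(BJ)/def2-SVP gives a barrier, counted from the separated molecules, that is 3.1 kcal/mol higher, in electronic energy in the gas phase.

On the second basis set the step has a barrier of 16.4 kcal/mol at M06-2X/def2-TZVP//B3LYP-D3(BJ)/def2-SVP in the gas phase, in electronic energy, above the separated molecules. Beside it goes a -55.1 kcal/mol reaction energy at M06-2X/def2-TZVP//B3LYP-D3(BJ)/def2-SVP in the gas phase, in electronic energy, between the separate, relaxed molecules of the two sides. With B3LYP-D3(BJ)/def2-SVP as the reference, M06-2X/def2-TZVP//B3LYP-D3(BJ)/def2-SVP gives a barrier, counted from the separated molecules, that is 6.7 kcal/mol higher, in electronic energy in the gas phase.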